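What happens to the bonds in `C[SiH:3](C)[CH2:2][C:6](c1ccncc1)=[O:4]>>C[SiH:3](C)[O:4][C:6](c1ccncc1)=[CH2:2]`, and what sort of molecule stands on each side?

Si3-O4 has to be made and Si3-C2 has to be broken. As drawn, from left to right, this step is a 1,3-shift of a silyl group from carbon to oxygen.

On the left stands a ketone. Its carbonyl carbon C6 is joined to O4 by a double bond and has two further partners: the methylene carbon C2 and a pyridine ring. That ring has six atoms, one of them nitrogen, and it is attached to C6 through the ring carbon opposite the nitrogen. C2 bears two hydrogens and is bonded to Si3. Si3 carries two methyl groups and one hydrogen, and C2 is its fourth partner. O4 has C6 as its only neighbour on this side.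

On the right stands a silyl enol ether, a neutral molecule like the ketone and built from the same atoms. O4 now bridges two atoms, with one single bond to Si3 and one to C6. C6-O4 drops to a single bond. C2-C6 rises to a double bond. C2 is now a terminal methylene carbon, and its only heavy-atom neighbour is C6.

All energies are electronic energies in the gas phase; one set of geometries, optimised at B3LYP-D3(BJ)/def2-SVP, serves both levels; a reaction energy is the difference between the reactant and the product, each at its lowest located minimum. This step's reaction energy reads -8.0 kcal/mol at B3LYP-D3(BJ)/def2-SVP and -9.8 kcal/mol at ωB97M-V/def2-TZVP: the reaction energy shifts by -1.8 kcal/mol. Among the 203 steps counted for this class, the median shift is -1.8 kcal/mol and eight of ten fall between -2.6 kcal/mol and -0.4 kcal/mol; this step is among those counted and lies inside that span. On a further step of the class, its reaction energy at B3LYP-D3(BJ)/def2-SVP less 1.8 kcal/mol stands for the one at ωB97M-V/def2-TZVP; the margin is 1.4 kcal/mol (how far the span above reaches from its median); that margin is on the change of level alone. On this step -8.0 kcal/mol less 1.8 kcal/mol gives -9.8 kcal/mol, which is the value computed at ωB97M-V/def2-TZVP to the tenth.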